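Good, let us start with the drawing, and here it is: `c1cc([C:2](c2ccoc2)=[O+:5][O-:8])co1.C[NH:3]C>>C[N:3](C)[C:2](c1ccoc1)(c1ccoc1)[O:5][OH:8]`. Look at C2. It carries two furan rings, five-membered rings with one oxygen each, and it is doubly bonded to O5. O5 bears a formal positive charge and is bonded in turn to O8, which bears a formal negative charge. So the reacting atoms on this side form a chain of three, C2, O5 and O8, with the rings sitting on C2 alone. Now look at the partner, `C[NH:3]C`. Its N3 carries two methyl groups and H3.

Compare the two sides and you can list the changes yourself. C2-N3 forms. O8-H3 forms. N3-H3 breaks. C2-O5 drops to a single bond. On the right of the arrow, then, C2 holds four single bonds, to N3, to O5 and to the two rings, and the chain from C2 through O5 ends in O8 with the former H3 on it. The step drawn here, read from left to right, is an addition of an N-H bond across a carbonyl oxide.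

You need two conventions in hand as you follow the path. Unless something else is named, an energy here is an electronic energy at B3LYP-D3(BJ)/def2-SVP in the gas phase and a barrier is counted from the complex of the two partners. Also, by bond order is meant the Wiberg bond order in the IAO basis, by charge the IAO charge. The path runs in one stage.

Where does the transition state lie? The transition state is reached at 49% of the stretch of the path in which the bonds change. Put your eye on N3 and O8 there, with C2-N3, N3-H3 and O8-H3 in view. Once 49% of the stretch of the path in which the bonds change lies behind, the electronic energy at B3LYP-D3(BJ)/def2-SVP in the gas phase has come to 3.6 kcal/mol above the complex of the two partners; C2-N3 measures 1.99 Å (bond order 0.42), O8-H3 measures 1.71 Å (0.16), N3-H3 measures 1.06 Å (0.74). How high is the climb? It comes out as a barrier of 3.6 kcal/mol in electronic energy above the complex of the two partners at B3LYP-D3(BJ)/def2-SVP in the gas phase. Right beside it stands a barrier of 2.3 kcal/mol in electronic energy above the complex of the two partners at ωB97M-V/def2-TZVP//B3LYP-D3(BJ)/def2-SVP in the gas phase.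

How far have C2-N3, O8-H3 and N3-H3 come at the transition state? The three forming and breaking bonds have made 25% of their change in bond order at the transition state, on average: by that measure (under 40% early, over 60% late) it is early; where it lies on the way, in per cent of the stretch, is another measure. Which has come further at the transition state, C2-N3 or O8-H3? At the transition state, O8-H3 is less advanced than C2-N3. And C2-N3 or N3-H3? At the transition state, N3-H3 is less advanced than C2-N3. And what of the two bonds at H3? At the transition state, N3-H3 and O8-H3 are about equally far along. Do O8-H3 and N3-H3 change together, or one after the other? Along the path O8-H3 and N3-H3 change together. Where along the stretch does each bond reach the middle of its change? C2-N3 has made half of its change by 56% of the stretch of the path in which the bonds change. O8-H3 has made half of its change by 75% of that stretch, and N3-H3 has made half of its change by 75% of that stretch.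

Now turn to H3 once more: on the left of the arrow it sits on N3, on the right on O8. Once 99% of the stretch of the path in which the bonds change lies behind, the electronic energy at B3LYP-D3(BJ)/def2-SVP in the gas phase has come to 18.2 kcal/mol below the complex of the two partners; C2-N3 measures 1.52 Å (bond order 0.93), O8-H3 measures 1.00 Å (0.74), N3-H3 measures 1.73 Å (0.14). The path goes on beyond the point at 99% of that stretch: the energy there is still 2.9 kcal/mol above the minimum at the product end of the path. For the whole step the calculation gives a reaction energy that comes to -21.1 kcal/mol in electronic energy between the minima at the two ends of the path at B3LYP-D3(BJ)/def2-SVP in the gas phase.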